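`C=CC[N+:2](=[CH2:1])[O-:6].CC(=O)O[CH:4]=[CH2:3]`

How far along its path does the saddle point of this step lie, and does that go with the other steps of its class?

Start with the ring of atoms in which the bonds change: at the saddle point the reacting atoms C1, N2, O6, C4 and C3 form a ring of five atoms, in the endo shape, and the reaction as drawn is `C=CC[N+:2](=[CH2:1])[O-:6].CC(=O)O[CH:4]=[CH2:3]>>C=CC[N:2]1[CH2:1][CH2:3][C@H:4](OC(C)=O)[O:6]1`. As drawn, from left to right, this step is a 1,3-dipolar cycloaddition of a nitrone to an alkene.

Let us read the two molecules atom by atom. The nitrone is `C=CC[N+:2](=[CH2:1])[O-:6]`. Its nitrogen, N2, carries the formal positive charge and is joined by a double bond to the methylene carbon C1 and by a single bond to O6, which carries the formal negative charge. N2 also bears an allyl group, whose own carbon-carbon double bond stays as it is through the step. C1 bears two hydrogens. O6 has N2 as its one neighbour. The alkene is `[CH2:3]=[CH:4]OC(C)=O`, vinyl acetate. Its double bond joins C3, a terminal methylene carbon with two hydrogens, to C4, which bears one hydrogen and the acetate group, attached through its ester oxygen. That oxygen stands directly on one of the reacting carbons, and the carbonyl group of the acetate stands next to it.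

Now follow the atoms to the product, `C=CC[N:2]1[CH2:1][CH2:3][C@H:4](OC(C)=O)[O:6]1`. Two bonds form: C1-C3 joins the methylene end of the nitrone to the methylene end of the alkene, and O6-C4 joins the nitrone oxygen to the carbon that holds the acetate group. C1-N2 drops to a single bond, and C3-C4 drops to a single bond. N2-O6 is drawn as a single bond on both sides, and the formal charges on N2 and O6 are gone in the product. The product holds a five-membered ring, running N2, C1, C3, C4, O6 and back to N2: an isoxazolidine. In it the allyl group is still on N2, C1 and C3 are two adjacent methylene groups, and C4 is a stereocentre as drawn, with its hydrogen, the acetate group, O6 and C3 around it.

A bond's progress is the share made of its change in Wiberg bond order from end to end of the path; the energies, electronic, in the gas phase, at B3LYP-D3(BJ)/def2-SVP, count from the complex of the two partners. The step has a barrier of 14.8 kcal/mol and a reaction energy of -26.1 kcal/mol. At the saddle point C1-C3 measures 2.12 Å (bond order 0.43) and O6-C4 measures 2.17 Å (bond order 0.31). The 415 steps of its class, computed alike, have a median of 39% for how far the two forming bonds have come at the saddle point, and eight of ten lie between 30% and 42%; here it is 38% on the mean: this step lies inside that span. Of these steps the half with a reaction energy of -20.9 kcal/mol or under has its saddle points at a median of 37%, the other half at 41%: in this class the bonds have come less far at the saddle points of the more downhill steps; this step is of the more downhill half. Beside two other classes computed alike, from the most downhill on, each with its median reaction energy and the median of how far the bonds have come at its saddle points: a 1,3-dipolar cycloaddition of a nitrone to an alkyne, 223 steps: -43.3 kcal/mol, 31%; this step's class, 415 steps: -20.9 kcal/mol, 39%; a 1,3-shift of a silyl group from nitrogen to oxygen, 46 steps: +9.2 kcal/mol, 51%. On a next step of this step's class allow for 9 points to either side of the class's median: eight of ten or more of its steps lie within that; less far the more downhill that next step is.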